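`C/[N:2]=[CH:6]/[C:1](Br)=[C:3](/C)[CH3:5]`

H5-N2 and H5-C5 are the bonds to be made and broken in `C/[N:2]=[CH:6]/[C:1](Br)=[C:3](/C)[CH3:5]>>C[NH:2]/[CH:6]=[C:1](/Br)[C:3](C)=[CH2:5]`.

As drawn, from left to right, this step is a [1,5] sigmatropic shift of hydrogen from a methyl group, cis to the imine carbon and facing the lone pair of nitrogen, to the nitrogen of a 1-azadiene, giving a dienamine.

What is the molecule on the left? It is an open-chain azadiene, with one double bond between C6 and N2 and another between C1 and C3, the two joined through the single bond C1-C6. H5 stands on C5, a methyl carbon attached to C3.

What is the molecule on the right? It is an open-chain dienamine in which the former H5 stands on N2, now an amine nitrogen, and C5 is a methylene end.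

Which other bonds change as drawn? C5-C3 rises to a double bond. C1-C6 rises to a double bond. C3-C1 drops to a single bond. C6-N2 drops to a single bond.

What sits at the reacting atoms? N2 carries a methyl group, C1 a bromine atom, and C3 a further methyl group.

A single level serves throughout, B3LYP-D3(BJ)/def2-SVP in the gas phase, for geometries and harmonic frequencies too; both reaction energies are taken between the reactant and the product, each at its lowest located minimum, the reactant side's energy being taken off the product side's; in this class one molecule becomes another.

This step's reaction energy is 3.3 kcal/mol in electronic energy and 4.4 kcal/mol with zero-point energy: a correction of +1.1 kcal/mol.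

The correction is a change in zero-point energy, the energy that every vibration keeps even at absolute zero: no molecule is gained or lost here, so the correction reflects stiffer or softer vibrations, not more or fewer of them.

Leaving the class aside and counting all 14,077 computed steps in which one molecule becomes another, none larger than 26 non-hydrogen atoms, the corrections have their median at 0.0 kcal/mol; -0.9 kcal/mol to +1.8 kcal/mol holds four in five; where no class is known, nothing is added to the electronic reaction energy; keep a margin of 1.8 kcal/mol.

In this class by itself 71 steps are counted: a median correction of +0.9 kcal/mol, with four in five from +0.8 kcal/mol to +1.2 kcal/mol; the step told here stands inside that range.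

To estimate the reaction energy with zero-point energy of a further step of this class, add 0.9 kcal/mol to its electronic reaction energy and allow 0.3 kcal/mol (how far that range reaches from its median); such a margin covers the correction alone and says nothing of how accurate either reaction energy is.

This step by the coarser rule: 3.3 kcal/mol unchanged, against 4.4 kcal/mol from the calculation, a gap of 1.1 kcal/mol, inside that rule's margin of 1.8 kcal/mol.

With the class's median instead, 3.3 kcal/mol plus 0.9 kcal/mol makes 4.2 kcal/mol, 0.2 kcal/mol away from the computed 4.4 kcal/mol, inside the class's margin of 0.3 kcal/mol; the nearer estimate is the class's.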